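In the reaction `COC(=O)Oc1ccc(/[N:2]=[C:7](\C)[N:4]=[N+:1]=[N-:8])cc1>>COC(=O)Oc1ccc(-[n:2]2[c:7](C)[n:4][n:1][n:8]2)cc1`, C7 carries a methyl group and an azide group, while N2, its neighbour, carries a benzene ring. As drawn, from left to right, this step is an azide-tetrazole ring closure. The benzene ring holds two substituents: N2 on one carbon and, at the para position, an oxygen atom that links the ring to a methoxycarbonyl group, which makes that substituent a methyl carbonate. This carbonate stands on the ring, at a distance from the atoms that change their bonds. The ring carbon bonded to N2 is the closest atom of the aryl group to the new bond.

In the reactant, N2 and C7 are joined by a double bond, and C7 is joined by a single bond to N4. The atoms N4, N1 and N8 make up the azide chain, drawn with double bonds along it; N1 bears a formal positive charge and the end atom N8 a formal negative charge. As drawn, the double bond between N2 and C7 has the benzene ring and the methyl group on the same side, which places the azide group on C7 opposite the ring.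

One new bond is drawn: N2-N8 forms, between the nitrogen atom that bears the aryl group and the end of the azide chain. The chain thereby closes back on N2, and N2, C7, N4, N1 and N8 make up a tetrazole ring of five atoms. No bond is drawn as breaking, and the reactant and the product are isomers. Both formal charges are gone in the product as drawn. There, N2-C7, drawn double in the reactant, and C7-N4, drawn single in the reactant, are bonds of the new ring, and N1-N8 is a bond of that ring as well. The methyl group stays on C7, the aryl group stays on N2, and the carbonate stays on the benzene ring.

Counted from the minimum at the reactant end of the path, the energies are electronic, at B3LYP-D3(BJ)/def2-SVP in the gas phase; how far a bond has come is measured by the share made of its change in Wiberg bond order from end to end of the path. 14.1 kcal/mol is the barrier, -11.9 kcal/mol the reaction energy. The saddle point has N2-N8 at 2.17 Å (bond order 0.33). There the forming bond has come 25% of its way; in its class, 382 steps computed alike, the median is 36% and eight of ten lie between 23% and 39%: this step lies inside that span. Cut in two at their median reaction energy, +0.9 kcal/mol, these steps part so: the half with the lower reaction energies has its saddle points at a median of 25%, the other half at 38%: in this class the bonds have come less far at the saddle points of the steps with the lower reaction energies; this step is of the half with the lower reaction energies. Its class beside two others computed alike, in the order of their median reaction energies; each gives that median and the median of how far the bonds have come at the saddle points: a 1,3-dipolar cycloaddition of a nitrone to an alkyne, 223 steps: -43.3 kcal/mol, 31%; a 4 pi electrocyclic ring closure of a pentadienyl cation, 43 steps: -19.5 kcal/mol, 29%; this step's class, 382 steps: +0.9 kcal/mol, 36%. Within 13 points of the median of this step's class: there lie eight of ten or more of its steps, and so much a next step of the class has to allow for; less far the lower that next step's reaction energy. At the more reliable ωB97M-V/def2-TZVP the median reaction energy for this step's class would be about -5 kcal/mol in place of +0.9 kcal/mol, so over half of the steps counted for it are downhill, not uphill.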